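`Cl[C:1]#[N+:5][O-:9].O=C1CC[CH:4]=[C:3]1Br>>O=C1CC[C@@H:4]2[O:9][N:5]=[C:1](Cl)[C@:3]12Br`

`Cl[C:1]#[N+:5][O-:9].C[C:3]1=[CH:4]CCC1=O>>C[C@:3]12C(=O)CC[C@H:4]1[O:9][N:5]=[C:1]2Cl`

Taken from left to right as drawn, each of the two reactions is a 1,3-dipolar cycloaddition of a nitrile oxide to an alkene.

Same in the bromo member and the methyl member: the left-hand side holds the nitrile oxide `Cl[C:1]#[N+:5][O-:9]`, with chlorine on C1, a triple bond between C1 and N5, and O9 on N5. N5 carries the positive formal charge and O9 the negative one. Its partner in each member is a five-membered carbon ring with a ketone and a double bond between C3 and C4, C3 being the ring atom next to the carbonyl carbon. The right-hand side of each member is a single molecule: two five-membered rings sharing C3-C4, the carbon ring from the left-hand side and a new ring of C1, N5, O9, C4 and C3. New on the right are C1-C3 and O9-C4. C3-C4 drops to a single bond. C1-N5 is a double bond on the right. The formal charges on N5 and O9 are gone.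

The one change between the members is the group on C3: bromine in the bromo member, a methyl group in the methyl member. It sits on an atom whose bonds change. On the left, C3 is a doubly bonded ring carbon with that group on it. On the right, C3 carries it as its fourth substituent, beside C1, C4 and the carbonyl carbon.

The same structures, those optimised at B3LYP-D3(BJ)/def2-SVP, are used at both levels; only the level changes; the reaction energies stay electronic and in the gas phase; reaction energies are ranked with their signs, the more negative being the lower, and not ranked at 1.0 kcal/mol or less apart; both reaction energies are defined alike: the difference between the separate, relaxed molecules of the two sides, with the left-hand side subtracted.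

The bromo member's reaction energy at B3LYP-D3(BJ)/def2-SVP amounts to -47.5 kcal/mol, the methyl member's to -48.2 kcal/mol: too close to call, the difference being 0.7 kcal/mol.

For the reaction energy at ωB97M-V/def2-TZVP the calculation returns -53.8 kcal/mol for the bromo member and -55.4 kcal/mol for the methyl member; the methyl member's reaction energy is the lower of the two, by 1.6 kcal/mol.

The difference, the methyl member's reaction energy less the bromo member's, is what a formal exchange would cost or give: the methyl member's reaction forwards together with the bromo member's backwards.

From B3LYP-D3(BJ)/def2-SVP to ωB97M-V/def2-TZVP, -6.3 kcal/mol is the shift of the bromo member's reaction energy and -7.2 kcal/mol that of the methyl member's; the difference reads -0.7 kcal/mol at B3LYP-D3(BJ)/def2-SVP and -1.6 kcal/mol at ωB97M-V/def2-TZVP and so changes by 0.9 kcal/mol.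

For this class the count runs over 935 pairs, which draw on 1,017 reactions: 0.5 kcal/mol is the median size of a difference's change, 7.1 kcal/mol that of a reaction energy's shift; in eight pairs out of ten the change is 1.1 kcal/mol or less; 676 pairs can be ranked at B3LYP-D3(BJ)/def2-SVP, and at ωB97M-V/def2-TZVP the ranking is unchanged in 588, reversed in none and lost, as too close, in 88; this pair is one of the pairs counted for the class.

On a further pair from this class, the difference at ωB97M-V/def2-TZVP can be put equal to the one at B3LYP-D3(BJ)/def2-SVP, a rule that is off by 1.1 kcal/mol or less eight times out of ten; in 588 of the 676 ranked pairs the lower member stays the same; a difference changes by 0.5 kcal/mol in the median, a reaction energy on its own shifts by 7.1 kcal/mol: at least twice as much; the 1.1 kcal/mol reflects how the differences scatter, not how accurate either level is.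

The rule, applied to this pair, misses by 0.9 kcal/mol, within the 1.1 kcal/mol allowed; no ranking can be given at B3LYP-D3(BJ)/def2-SVP; at ωB97M-V/def2-TZVP the methyl member is the lower.

How often such an estimate holds was counted on some computed cases of the class; for further cases it may hold less often.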